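`C[C@H](Br)[CH:2]=[O+:5][BH3-:9]`

Start with the bonds that have to be made and broken: H9-C2 forms and B9-H9 breaks, and you can see both in `C[C@H](Br)[CH:2]=[O+:5][BH3-:9]>>C[C@H](Br)[CH2:2][O:5][BH2:9]`. The step drawn here, read from left to right, is a hydride shift from boron to carbon in the Lewis adduct of a borane and a carbonyl compound.

Read the left side atom by atom with me. Which atom holds H9 there? B9, which carries two further hydrogens and is joined to O5. What is O5 joined to on its other side? C2, by a double bond, and C2 in turn carries one hydrogen and the carbon that bears the bromine and the methyl group. Now count the formal charges: O5 has a plus, B9 has a minus, and the whole species is neutral.

Then go to the right side. Where has H9 gone? It stands on C2, which now carries two hydrogens. C2-O5 drops to a single bond, both formal charges are gone, and B9 keeps its two remaining hydrogens. Note too that B9-O5 is drawn as a single bond on both sides. What happens at the carbon with the bromine? Nothing in the drawing: it keeps its bromine, its methyl group and its hydrogen. Look at the two ends once more: the chain of C2, O5 and B9 stays in place, and H9 is the one atom that has changed its partner.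

So much you can read off the drawing with no computer at all. What the drawing leaves open is the energy along the way, and for that you need a calculation. For the numbers to come, energies are given in electronic energy at B3LYP-D3(BJ)/def2-SVP in the gas phase, unless something else is named, and a barrier is counted from the minimum at the reactant end of the path. On the bonds, the bond orders are of Wiberg's kind, in the IAO basis.

Where on the path does the transition state lie? The transition state lies at 1% of the stretch of the path in which the bonds change. Now look at H9 and its two bonds, B9-H9 and H9-C2. 1% into the stretch of the path in which the bonds change, the electronic energy at B3LYP-D3(BJ)/def2-SVP in the gas phase stands at 14.6 kcal/mol above the minimum at the reactant end of the path; H9-C2 is 2.11 Å long (bond order 0.05), B9-H9 is 1.24 Å long (0.89).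

How high is the barrier, then? The calculation finds a 14.6 kcal/mol barrier in electronic energy above the minimum at the reactant end of the path at B3LYP-D3(BJ)/def2-SVP in the gas phase. Beside it stands a 12.6 kcal/mol barrier in electronic energy above the minimum at the reactant end of the path at ωB97M-V/def2-TZVP//B3LYP-D3(BJ)/def2-SVP in the gas phase.

How does this transition state rate by bond order? The two forming and breaking bonds have made 5% of their change in bond order at the transition state, on average: by that measure (under 40% early, over 60% late) it is early; where it lies on the way, in per cent of the stretch, is another measure. The path runs in one stage.

Now come back to H9, with C2 on one side and B9 on the other. 76% into the stretch of the path in which the bonds change, the electronic energy at B3LYP-D3(BJ)/def2-SVP in the gas phase stands at 10.9 kcal/mol below the minimum at the reactant end of the path; H9-C2 is 1.14 Å long (bond order 0.80), B9-H9 is 1.77 Å long (0.11). At 76% of that stretch the path is not yet at its end: the energy there lies 28.4 kcal/mol above the minimum at the product end of the path. For the step as a whole, the calculation gives a reaction energy of -39.3 kcal/mol in electronic energy between the minima at the two ends of the path at B3LYP-D3(BJ)/def2-SVP in the gas phase.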